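Which bonds change when this silyl-bearing pyrone meets the alkyne, and what stands at the atoms involved?

Start with what stands on and beside the reacting atoms in the drawing, `C[Si](C)(C)[c:5]1[cH:4][cH:3]c(=O)o[cH:2]1.[CH:6]#[CH:1]>>C[Si](C)(C)[C:5]1=[CH:4][C@@H:3]2C(=O)O[C@H:2]1[CH:1]=[CH:6]2`: C2 carries one hydrogen and is bonded to the ring oxygen, C3 carries one hydrogen and is bonded to the carbonyl carbon, and the trimethylsilyl group stands on C5, the ring neighbour of C2.

The step drawn here, read from left to right, is a Diels-Alder reaction of a 2-pyrone with an alkyne.

The left side holds two molecules. One is the silylated pyrone, a six-membered ring of five carbons and one oxygen, with the carbonyl carbon placed between C3 and the ring oxygen. The other is the bare alkyne, with one hydrogen on each of C1 and C6.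

The right side holds one bridged molecule. Two bonds form, and both link the partners: C3-C6 is new, and C2-C1 is new. In the pyrone ring, C3-C4 drops to a single bond and C5-C2 drops to a single bond, while C4-C5 rises to a double bond. The triple bond C6-C1 drops to a double bond. C2 and C3 are now the bridgeheads, linked by three bridges of two atoms each: C1 with C6, C5 with C4, and the ring oxygen with the carbonyl carbon.

Reaction energies are differences between the separate, relaxed molecules of the two sides; all energies are electronic energies in the gas phase; only the level of the energy changes: the geometries are those of B3LYP-D3(BJ)/def2-SVP. The reaction energy of this step is -32.8 kcal/mol at B3LYP/def2-SVP, -39.3 kcal/mol at B3LYP-D3(BJ)/def2-SVP; that is a shift of -6.5 kcal/mol. Among the 389 steps counted for this class, the shift has a median of -9.0 kcal/mol, eight of ten from -10.6 kcal/mol to -7.8 kcal/mol; this step is among those counted and lies over that span. On a further step of the class, the estimate of the reaction energy at B3LYP-D3(BJ)/def2-SVP is the value at B3LYP/def2-SVP less 9.0 kcal/mol, with a margin of 1.6 kcal/mol (how far the span above reaches from its median); what the margin covers is the shift's spread among the counted steps, not the error of either level. For this step the rule yields -32.8 kcal/mol less 9.0 kcal/mol, that is -41.8 kcal/mol; the calculation at B3LYP-D3(BJ)/def2-SVP has -39.3 kcal/mol; the difference, 2.5 kcal/mol, is outside the margin.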